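`CCC(=O)[N-:3][N+:9](C)=[CH2:6].Cl[C:1]#[CH:5]`

Let us start with what stays put on the board. In both reactions the same molecule, `CCC(=O)[N-:3][N+:9](C)=[CH2:6]`, is the partner of a small alkyne that has one hydrogen on its terminal carbon, C5. In both, C6-C1 forms and N3-C5 forms. C6-N9 drops to a single bond, and the triple bond C1-C5 becomes a double bond. We can draw the chloro product, `CCC(=O)[N:3]1[CH:5]=[C:1](Cl)[CH2:6][N:9]1C`, and see a five-membered ring, and the bromo product, `CCC(=O)N1C=C(Br)CN1C`, has the same ring.

One thing differs: the halogen on the alkyne, chlorine in `[CH:5]#[C:1]Cl` and bromine in `[CH:5]#[C:1]Br`. It sits directly on C1, one of the two carbons taking a new bond, and C1 is the partner of C6 in the new bond C6-C1.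

So we have some questions to write up. What does swapping chlorine for bromine do to the barrier? Does the swap reach the transition state at C6-C1, right beside the halogen? Does it reach across to N3-C5? And where does the step end?

Let us agree on the convention for energies: unless something else is named, an energy here is an electronic energy at ωB97M-V/def2-TZVP on geometries from B3LYP-D3(BJ)/def2-SVP in the gas phase, and a barrier is counted from the separated molecules. The chloro member has a 12.8 kcal/mol barrier in electronic energy above the separated molecules at ωB97M-V/def2-TZVP//B3LYP-D3(BJ)/def2-SVP in the gas phase for the chloro member. The bromo member comes to an 11.8 kcal/mol barrier in electronic energy above the separated molecules at ωB97M-V/def2-TZVP//B3LYP-D3(BJ)/def2-SVP in the gas phase for the bromo member. Side by side, the barrier in electronic energy above the separated molecules at ωB97M-V/def2-TZVP//B3LYP-D3(BJ)/def2-SVP in the gas phase of the bromo member lies 1.1 kcal/mol below that of the chloro member.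

Now we turn to the two transition states, and we need one more convention: by bond order is meant the Wiberg bond order in the IAO basis, by charge the IAO charge, at B3LYP-D3(BJ)/def2-SVP. Where on the path do they stand? In the calculation, the transition state is early in both members.

Next we look at the new bonds, C6-C1 and then N3-C5, and at the charges on the atoms that carry them. Here the two members are about the same in the C6-C1 distance, the N3-C5 distance, the charge on C6, the charge on N3 and the charge on C5, all at the transition state.

That leaves the carbon carrying the halogen. At C1, the charge on C1 at the transition state of the chloro member, -0.16 e, is more positive than that at the transition state of the bromo member, -0.22 e.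

What about the far end of the step, with the ring closed? The reaction energy in electronic energy between the separate, relaxed molecules of the two sides at ωB97M-V/def2-TZVP//B3LYP-D3(BJ)/def2-SVP in the gas phase for the chloro member, -68.5 kcal/mol, and that for the bromo member, -68.3 kcal/mol, are about the same.

One last question for the board: how far does the gap between the barriers depend on the method? With the method of the geometries, the barrier in electronic energy above the separated molecules at B3LYP-D3(BJ)/def2-SVP in the gas phase for the chloro member, 8.1 kcal/mol, is higher than that for the bromo member, 7.0 kcal/mol.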